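Which bonds have to be made and broken in `O=[C:8]1[C@@H:9]2[C:11](c3ccccc3)=[CH:6][C@H:10]([O:3]1)[CH:1]=[C:5]2Cl>>O=[C:8]=[O:3].Cl[c:5]1[cH:9][c:11](-c2ccccc2)[cH:6][cH:10][cH:1]1`? C9-C8 and C10-O3 are the two that break.

As drawn, from left to right, this step is a retro-Diels-Alder loss of carbon dioxide from the bicyclic adduct of a 2-pyrone and an alkyne.

What does the reactant hold around these bonds? In `O=[C:8]1[O:3][C@@H:10]2[CH:1]=[C:5](Cl)[C@H:9]1[C:11](c1ccccc1)=[CH:6]2`, C9 and C10 are the two bridgeheads of the bicyclic frame. Three bridges of two atoms each join them: C8 and O3, C11 and C6, C5 and C1.

What sits at the reacting atoms? C9 bears one hydrogen and is joined to C8, C11 and C5. C10 bears one hydrogen and is joined to O3, C6 and C1. C8 is the carbonyl carbon of the ester group, and O3 is its ring oxygen. C11 carries the phenyl group, C5 carries the chlorine, and C6 and C1 bear one hydrogen each. The ring double bonds of the reactant are C11-C6 and C5-C1.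

What is new in the products? The bridge of C8 and O3 leaves as `O=[C:8]=[O:3]`, in which O3-C8 rises to a double bond. The six remaining ring carbons make up the new benzene ring of `Cl[c:5]1[cH:1][cH:10][cH:6][c:11](-c2ccccc2)[cH:9]1`: C9-C11, C9-C5, C6-C10 and C10-C1 gain double-bond character, while C11-C6 and C5-C1 lose some of theirs. C9 and C10 now each bear one hydrogen and two ring neighbours.

Measured from the reactant at its lowest located minimum, the two barriers share one level, B3LYP-D3(BJ)/def2-SVP in the gas phase, which also gave geometries and harmonic frequencies; in this class one molecule passes through the saddle point. A barrier with zero-point energy is the electronic barrier plus the change in the energy that vibrations retain at absolute zero. This step has an electronic barrier of 12.9 kcal/mol; with zero-point energy it stands at 11.3 kcal/mol: a correction of -1.6 kcal/mol. 356 steps counted for the class: a median correction of -1.7 kcal/mol, four in five between -1.9 kcal/mol and -1.5 kcal/mol; this step's correction lies inside that range. With only the electronic barrier of a further step in hand: take off 1.7 kcal/mol, keep 0.2 kcal/mol as margin; at least four of five counted steps lay inside. Applied here the rule yields 11.2 kcal/mol, the calculation 11.3 kcal/mol; that leaves 0.1 kcal/mol, which is inside the margin.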